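The forecaster could see the two structures, the bonds that change, the level, the medium and what was being asked, and it could see no number from the calculation. Anyone who makes rings for a living starts from that same drawing, so the drawing comes first.

The reaction as drawn is `Fc1ccc([C:1]#[N+:7][CH2-:2])cc1.C/[CH:9]=[CH:8]\C(F)(F)F>>C[C@H:9]1[CH2:2][N:7]=[C:1](c2ccc(F)cc2)[C@H:8]1C(F)(F)F`.

The step drawn here, read from left to right, is a 1,3-dipolar cycloaddition of a nitrile ylide to an alkene.

Partner A is `[CH2-:2][N+:7]#[C:1]c1ccc(F)cc1`, which bears C1, C2 and N7, and partner B is `C/[CH:9]=[CH:8]\C(F)(F)F`, which bears C8 and C9.

Take partner A from one end to the other. The fluorophenyl ring is attached to C1, C1 is triple-bonded to N7, and N7 carries the methylene end, C2. The drawing places a formal positive charge on N7 and a formal negative charge on C2. Partner B is a small alkene. C8 and C9 share the double bond, the trifluoromethyl group is attached to C8, and the methyl group is attached to C9. Two bonds form, C1-C8 and C2-C9, and C8-C9 drops to a single bond. The product holds a five-membered ring. N7 and C1 are joined there by a double bond, and the fluorophenyl ring stays on C1.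

The forecaster reasoned that partner A was a strongly nucleophilic dipole with its negative charge on C2. It reasoned that the filled orbital of that dipole would donate into the empty orbital of the alkene. The forecaster thought that the trifluoromethyl group would lower that empty orbital. It also thought that the group would polarize the alkene and make C9 the more electrophilic carbon. The forecaster argued that this polarization should leave C2-C9 the shorter of the two forming bonds at the transition state and C1-C8 the longer one. The forecaster judged that the ring would not yet be closed in any meaningful sense at that point and that the transition state would sit early on the path. For the height of the climb, it expected a cost from bending the nearly linear dipole around N7. The forecaster reasoned that the trifluoromethyl group would activate the alkene less strongly than a conjugating acceptor would. It also reasoned that bringing two molecules together would carry an entropic penalty in the free energy. The forecaster concluded that these items combined would settle the barrier.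

Now to the calculation, starting with the overall course of the step. Along the path the bonds change in one stage.

The two new contacts are the obvious place to look next. The optimised saddle point has C1-C8 at 2.51 Å at the transition state. The forecast of 2.55 Å for C1-C8 was 0.04 Å too long, which counts as a hit.

The other contact stands at C2-C9 at 2.39 Å. The forecast of 2.25 Å for C2-C9 was 0.14 Å too short, which counts as a hit.

Set side by side, C1-C8 at the transition state, 2.51 Å, is longer than C2-C9, 2.39 Å. For scale, the path ends with C1-C8 at 1.54 Å at the product end of the path and C2-C9 at 1.54 Å.

How much bonding is in place at the saddle point? Lengths alone leave that open, so bond orders come in here. The bond orders are of Wiberg's kind, in the IAO basis and the charges are IAO charges, at B3LYP-D3(BJ)/def2-SVP. The two new bonds show a C1-C8 bond order of 0.21 at the transition state and a C2-C9 bond order of 0.26. The bonds already present in the partners stand at a C8-C9 bond order of 1.62 and a C2-N7 bond order of 1.44. C1-C8 stands at 20% of its change in bond order, and C2-C9 stands at 25% of its change in bond order. The two forming bonds have made 23% of their change in bond order on average, and the pair comes with a synchronicity of 0.89 at the transition state. On the place of the saddle point along the path, the blind forecast that the transition state would be early holds: the saddle point is early.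

Where does the charge go on the way there? Partner A has given up 0.15 e of charge at the transition state, and partner B has taken up 0.15 e of charge at the transition state. At the atom level, the calculation starts with -0.06 e on C1 at the reactant end of the path and arrives at 0.04 e on C1 at the transition state.

The remaining questions are about energy, and one convention covers them. The setting, unless another is named: free energy (harmonic, 1 M), M06-2X/def2-TZVP//B3LYP-D3(BJ)/def2-SVP, the gas phase, with a barrier measured from the separated molecules.

Start with the orbitals of the separate partners. The HOMO of partner A at -5.5 eV at B3LYP-D3(BJ)/def2-SVP faces the LUMO of partner B at -0.7 eV at B3LYP-D3(BJ)/def2-SVP. The gap from the HOMO of partner A to the LUMO of partner B at B3LYP-D3(BJ)/def2-SVP, 4.8 eV, is smaller than the gap from the HOMO of partner B to the LUMO of partner A at B3LYP-D3(BJ)/def2-SVP, 6.2 eV.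

What does it cost to bend the two molecules into shape? The electronic distortion energy of partner B at B3LYP-D3(BJ)/def2-SVP in the gas phase, 5.7 kcal/mol, is smaller than that of partner A, 10.0 kcal/mol. Once bent, the partners meet with an electronic interaction energy of -17.1 kcal/mol between the two distorted partners at the transition state at B3LYP-D3(BJ)/def2-SVP in the gas phase.

The overall step comes with a reaction energy of -54.4 kcal/mol in free energy (harmonic, 1 M) between the separate, relaxed molecules of the two sides at M06-2X/def2-TZVP//B3LYP-D3(BJ)/def2-SVP in the gas phase.

That leaves the number a chemist asks for first, the height of the climb. Keeping the structures of the saddle point and of the minima on both sides as B3LYP-D3(BJ)/def2-SVP gave them, the barrier in free energy (harmonic, 1 M) above the separated molecules in the gas phase is 11.5 kcal/mol at B3LYP-D3(BJ)/def2-SVP, 14.9 kcal/mol at M06-2X/6-311+G(d,p), 14.2 kcal/mol at PBE0-D3(BJ)/def2-TZVP, 14.3 kcal/mol at ωB97X-D/def2-SVP and 16.7 kcal/mol at M06-2X/def2-TZVP. The blind forecast of 17.0 kcal/mol for the barrier in free energy (harmonic, 1 M) above the separated molecules at M06-2X/def2-TZVP//B3LYP-D3(BJ)/def2-SVP in the gas phase was 0.3 kcal/mol too high, which counts as a hit.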